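What actually changes between the two sides of this step, atom by atom?

Begin with the groups on the reacting atoms in `C/[N:3]=[C:4](\C1CC1)[O:9][C:5](C)=O>>C[N:3]([C:4](C1CC1)=[O:9])[C:5](C)=O`: N3 carries a methyl group, C4 carries a cyclopropyl group, and C5 carries a methyl group and a carbonyl oxygen. The step drawn here, read from left to right, is a Mumm rearrangement.

Now take each side in turn. The molecule on the left is an isoimide: N3 is double-bonded to C4, and O9 links C4 through single bonds to C5, the carbon of an acetyl group. Neither side carries a formal charge. The molecule on the right is an imide, in which N3 is bonded to both carbonyl carbons, C4 and C5.

To get from one to the other, the acetyl carbon C5 passes from O9 to N3. N3-C5 is the new bond on the product side, and O9-C5 is lost. Between the same atoms, C4-O9 rises to a double bond and C4-N3 drops to a single bond. N3 has two carbon neighbours on the left and three on the right. O9 has two single bonds on the left and one double bond on the right. The left molecule has one carbonyl group, at C5; the right molecule has two, at C4 and C5.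

The geometries come from B3LYP-D3(BJ)/def2-SVP and stay the same at both levels; the comparison is of electronic energies in the gas phase; reaction energies are differences between the reactant and the product, each at its lowest located minimum. This step's reaction energy is -20.7 kcal/mol at B3LYP-D3(BJ)/def2-SVP and -18.0 kcal/mol at ωB97M-V/def2-TZVP, a shift of +2.7 kcal/mol. Over 147 counted steps of this class, the shift has its median at +2.3 kcal/mol; +1.5 kcal/mol to +3.1 kcal/mol holds eight of ten; among those counted, this step lies inside that span. As to a further step of the class, add 2.3 kcal/mol to the value at B3LYP-D3(BJ)/def2-SVP, and the result estimates its reaction energy at ωB97M-V/def2-TZVP, allowing 0.8 kcal/mol, that span's farthest reach from its median; that margin is on the change of level alone. Worked on this step, -20.7 kcal/mol plus 2.3 kcal/mol makes -18.4 kcal/mol, against -18.0 kcal/mol at ωB97M-V/def2-TZVP, a gap of 0.4 kcal/mol, inside the margin.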